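The chloro member: `Cl[C:7]([CH:2]=[C:5]=[O:6])=[O:4].C[C:1](CC(F)F)=[O:10]>>C[C@:1]1(CC(F)F)[O:4][C:7](Cl)=[CH:2][C:5](=[O:6])[O:10]1`. The trifluoromethyl member: `FC(F)(F)[C:7]([CH:2]=[C:5]=[O:6])=[O:4].C[C:1](CC(F)F)=[O:10]>>C[C@:1]1(CC(F)F)[O:4][C:7](C(F)(F)F)=[CH:2][C:5](=[O:6])[O:10]1`.

Taken from left to right as drawn, the one reaction is a [4+2] cycloaddition of an alpha-oxoketene with a carbonyl compound to a 1,3-dioxin-4-one and so is the other.

Both members have the same carbonyl compound on the left-hand side, `C[C:1](CC(F)F)=[O:10]`: C1 is double-bonded to O10 and carries a methyl group and a difluoroethyl chain. Its partner is an alpha-oxoketene, `Cl[C:7]([CH:2]=[C:5]=[O:6])=[O:4]` in the chloro member and `FC(F)(F)[C:7]([CH:2]=[C:5]=[O:6])=[O:4]` in the trifluoromethyl member, a chain of five heavy atoms running O4, C7, C2, C5, O6 with one hydrogen on C2. In that chain C7 is double-bonded to O4, and C5 is double-bonded to both C2 and O6. The right-hand side holds one molecule, `C[C@:1]1(CC(F)F)[O:4][C:7](Cl)=[CH:2][C:5](=[O:6])[O:10]1` for the chloro member and `C[C@:1]1(CC(F)F)[O:4][C:7](C(F)(F)F)=[CH:2][C:5](=[O:6])[O:10]1` for the trifluoromethyl member, with a six-membered ring running C1, O4, C7, C2, C5, O10 and back to C1. Two new bonds close that ring in both members: O4-C1 forms, and C5-O10 forms. O4-C7 drops to a single bond, C2-C5 drops to a single bond, and C1-O10 drops to a single bond, while C7-C2 rises to a double bond. The one group that is changed is a chlorine atom in the chloro member and a trifluoromethyl group in the trifluoromethyl member. It sits on C7 on both sides, directly on an atom whose bonds change: on the left-hand side C7 lies between O4 and C2 in the chain, and on the right-hand side it is the ring carbon between those same two atoms.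

Which member has the lower, that is the more negative, reaction energy is said only for differences above 1.0 kcal/mol; the level B3LYP-D3(BJ)/def2-SVP and electronic energy are common to the four reaction energies; the same structures, those optimised in the gas phase, are used in both media; a reaction energy is, for both members, the difference between the separate, relaxed molecules of the two sides, left-hand side subtracted from right-hand side.

In the gas phase the reaction energy of the chloro member is -19.4 kcal/mol and that of the trifluoromethyl member -30.3 kcal/mol: a difference of 10.9 kcal/mol, and the trifluoromethyl member lies lower.

For the reaction energy in a conductor-like polarizable continuum model of acetonitrile the calculation returns -16.4 kcal/mol for the chloro member and -26.8 kcal/mol for the trifluoromethyl member; the difference comes to 10.4 kcal/mol, and the lower value belongs to the trifluoromethyl member.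

Subtracting the chloro member's reaction energy from the trifluoromethyl member's gives the energy of a formal exchange: the trifluoromethyl member's reaction forwards, the chloro member's backwards.

Putting the conductor-like model of acetonitrile in place of the gas phase shifts the chloro member's reaction energy by +3.0 kcal/mol and the trifluoromethyl member's by +3.5 kcal/mol; the difference between the two changes by 0.5 kcal/mol, from -10.9 kcal/mol to -10.4 kcal/mol.

The count for this class covers 824 pairs built from 468 reactions: signs aside, the median is 1.7 kcal/mol for a reaction energy's shift and 0.5 kcal/mol for a difference's change, and 1.1 kcal/mol bounds the change in eight pairs out of ten; ranking is possible in the gas phase for 551 pairs: in the conductor-like model of acetonitrile the ranking comes out the same in 502, opposite in 1, too close to call in 48; this pair was itself counted.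

If a further pair from the class is to be judged, the difference in the gas phase is kept as the estimate in the conductor-like model of acetonitrile, with 1.1 kcal/mol either way covering eight cases out of ten; of the 551 ranked pairs the ranking survives in 502; one reaction energy alone shifts by 1.7 kcal/mol in the median, at least double the 0.5 kcal/mol of a difference; the 1.1 kcal/mol reflects how the differences scatter, not how accurate the continuum model is.

Held against that rule, this pair's difference changes by 0.5 kcal/mol, within the rule's 1.1 kcal/mol; the trifluoromethyl member stays the lower member, in the gas phase and in the conductor-like model of acetonitrile.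

How often such an estimate holds was counted on some computed cases of the class; for further cases it may hold less often.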